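`C[C@]1(S(C)(=O)=O)C[C@H:8]2[CH:6]=[N:7][C@@H:9]1[N:3]=[N:5]2`

C8-N5 and N3-C9 are the two bonds that have to break in `C[C@]1(S(C)(=O)=O)C[C@H:8]2[CH:6]=[N:7][C@@H:9]1[N:3]=[N:5]2>>C[C@]1(S(C)(=O)=O)C[CH:8]=[CH:6][N:7]=[CH:9]1.[N:5]#[N:3]`. As drawn, from left to right, this step is a retro-Diels-Alder loss of dinitrogen from the bicyclic adduct of an azine and an alkene. The left side is a single molecule, in which three bridges of two atoms each link the ring carbons C8 and C9. One bridge is N3 and N5, joined by a double bond. A second is C6 and N7, also joined by a double bond. The third is a methylene carbon and a ring carbon bearing a methyl group and a methylsulfonyl group. C8 carries one hydrogen and is bonded to the methylene carbon; C9 carries one hydrogen and is bonded to the substituted ring carbon. The right side holds two molecules. One is dinitrogen, built from N3 and N5, with N5-N3 drawn as a triple bond. The other is a six-membered ring of five carbons and N7. No new pair of atoms is joined in this ring. C8-C6 rises to a double bond, C9-N7 rises to a double bond, and N7-C6 drops to a single bond. C8 and C9, stereocentres in the adduct, are doubly bonded ring atoms in the product, each with its one hydrogen. The energies are electronic, in the gas phase; both levels are run on one set of geometries, from B3LYP-D3(BJ)/def2-SVP; a reaction energy is the difference between the separate, relaxed molecules of the two sides. This step's reaction energy is -37.8 kcal/mol at B3LYP/def2-SVP and -32.4 kcal/mol at B3LYP-D3(BJ)/def2-SVP; the shift is +5.4 kcal/mol. Over 538 counted steps of this class, shifts run from +4.8 kcal/mol to +5.9 kcal/mol in eight cases of ten, with a median of +5.4 kcal/mol; this step is among those counted and lies inside that span. For a further step of this class, the class's rule gives its reaction energy at B3LYP-D3(BJ)/def2-SVP as the one at B3LYP/def2-SVP plus 5.4 kcal/mol, usually to within 0.6 kcal/mol, as far as that span reaches from the median; such a margin covers the move from one level to the other and says nothing of the error left at the second. On this step -37.8 kcal/mol plus 5.4 kcal/mol gives -32.4 kcal/mol, which is the value computed at B3LYP-D3(BJ)/def2-SVP to the tenth.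

How often such an estimate holds was counted on some computed cases of the class; for further cases it may hold less often.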